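`CN=[C:7]=[N:10]C1CCC1.C[C:4](=[O:1])[OH:6]`

I start with what sits on the reacting atoms. C7 is a central carbon, double-bonded to two nitrogens. One nitrogen carries a methyl group. The other one, N10, carries a cyclobutyl group, a saturated ring of four carbons. The partner is the acid `C[C:4](=[O:1])[OH:6]`, with O1 double-bonded to C4 and H6 on O6. The whole step of the cyclobutyl member is `CN=[C:7]=[N:10]C1CCC1.C[C:4](=[O:1])[OH:6]>>C/N=[C:7](/[NH:10]C1CCC1)[O:1][C:4](C)=[O:6]`.

I read the bonds off that drawing. N10-H6 forms, C7-O1 forms and O6-H6 breaks. N10-C7 drops to a single bond. C4-O6 rises to a double bond, and O1-C4 drops to a single bond.

Now the one change. I replace the ring with a trifluoromethyl group and touch nothing else, which gives `C[N:5]=[C:7]=[N:10]C(F)(F)F`. The new group stands directly on N10, an atom that gains a bond. C7, right next to it, gains a bond too.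

The forecaster reasoned that the trifluoromethyl group would pull electron density away from N10. It expected C7 to become a stronger target for O1. The forecaster argued that charge building on N10 would be stabilized by the new group. It expected N10 to be a poorer base, and it judged that this would take back only part of the gain. The forecaster assumed that the attack on C7 would weigh more in the barrier than the proton transfer. It concluded that the trifluoromethyl member would have the lower barrier.

I need energies now. Barriers are counted from the complex of the two partners; unless something else is named they are given in electronic energy, in the gas phase, at ωB97M-V/def2-TZVP//B3LYP-D3(BJ)/def2-SVP. As to the direction, the blind forecast that the trifluoromethyl member would have the lower barrier does not hold: the barrier in electronic energy above the complex of the two partners at ωB97M-V/def2-TZVP//B3LYP-D3(BJ)/def2-SVP in the gas phase for the cyclobutyl member, 17.0 kcal/mol, is lower than that for the trifluoromethyl member, 18.4 kcal/mol. The blind forecast of 3.0 kcal/mol for the gap by which the trifluoromethyl member would lie below the other, both barriers taken in electronic energy above the complex of the two partners at ωB97M-V/def2-TZVP//B3LYP-D3(BJ)/def2-SVP in the gas phase, came out 4.4 kcal/mol too large. Counted member against member, the barrier in electronic energy above the complex of the two partners at ωB97M-V/def2-TZVP//B3LYP-D3(BJ)/def2-SVP in the gas phase of the trifluoromethyl member lies 1.4 kcal/mol above that of the cyclobutyl member.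

Now I look at each transition state. The bond orders are of Wiberg's kind, in the IAO basis, at B3LYP-D3(BJ)/def2-SVP. I go to the bond on the changed atom. N10-H6 at the transition state of the trifluoromethyl member, 1.30 Å, is longer than that bond at the transition state of the cyclobutyl member, 1.15 Å. Next comes the bond to the neighbouring carbon. C7-O1 at the transition state of the trifluoromethyl member, 1.86 Å, is shorter than that bond at the transition state of the cyclobutyl member, 2.09 Å. Then I check the bond that H6 leaves. O6-H6 at the transition state of the trifluoromethyl member, 1.17 Å, is shorter than that bond at the transition state of the cyclobutyl member, 1.36 Å.

How far have the three bonds come? The mean share of their change in bond order that the three forming and breaking bonds have made at the transition state of the trifluoromethyl member, 43%, is smaller than that at the transition state of the cyclobutyl member, 50%. I sort each member's own bonds next. N10-H6 is further along than C7-O1 at the transition state of the cyclobutyl member, and O6-H6 is further along than C7-O1 at the transition state of the cyclobutyl member. O6-H6 and N10-H6 are about equally far along at the transition state of the cyclobutyl member. At the transition state of the trifluoromethyl member, N10-H6, C7-O1 and O6-H6 are about equally far along.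

How evenly do the bonds change? The synchronicity at the transition state of the cyclobutyl member, 0.75, is smaller than that at the transition state of the trifluoromethyl member, 0.98. On the position along the path, the transition state is central in both members. And where does the step end? The reaction energy in electronic energy between the minima at the two ends of the path at ωB97M-V/def2-TZVP//B3LYP-D3(BJ)/def2-SVP in the gas phase for the trifluoromethyl member, -5.0 kcal/mol, is higher than that for the cyclobutyl member, -7.7 kcal/mol.

Does the N10-H6 distance at the transition state go along with the barrier here?

In this pair the lower barrier in electronic energy above the complex of the two partners at ωB97M-V/def2-TZVP//B3LYP-D3(BJ)/def2-SVP in the gas phase goes with the shorter N10-H6 distance at the transition state.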